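Bonds to make and break in `CS(=O)(=O)[N:1]=[N+:9]=[N-:8].C[C:5]#[C:4]c1cccc(C#N)c1>>CS(=O)(=O)[n:1]1[n:9][n:8][c:5](C)[c:4]1-c1cccc(C#N)c1`: N1-C4 forms and N8-C5 forms, and no bond is drawn as breaking. N1 is the azide nitrogen carrying the methylsulfonyl group, N8 is the terminal azide nitrogen, and N9 stands between them. On the alkyne, C4 carries the ring with the cyano group and C5 carries the methyl group. C4-C5 is drawn as a triple bond in the alkyne and as a ring bond in the product, and N9-N8 is a ring bond there too. The new ring has five members: N1, N9, N8, C5 and C4. The step drawn here, read from left to right, is a 1,3-dipolar cycloaddition of an azide to an alkyne.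

The saddle point and the minima on both sides were optimised at B3LYP-D3(BJ)/def2-SVP, and every other level in these notes is a single point on those geometries. Open questions: how high is the barrier of this one saddle point at each level? How far apart do the numbers lie? And what does the reaction energy come to at each level? The level is B3LYP-D3(BJ)/def2-SVP in the gas phase and the energies are given in electronic energy, unless something else is named; a barrier is counted from the separated molecules. The starting number for these notes is a barrier of 14.5 kcal/mol in electronic energy above the separated molecules at B3LYP-D3(BJ)/def2-SVP in the gas phase.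

Now the single points, going one basis set and one functional at a time. The calculation gives a barrier of 20.2 kcal/mol in electronic energy above the separated molecules at ωB97X-D/6-311+G(d,p)//B3LYP-D3(BJ)/def2-SVP in the gas phase. Keeping that basis set and swapping the functional brings a barrier of 20.6 kcal/mol in electronic energy above the separated molecules at M06-2X/6-311+G(d,p)//B3LYP-D3(BJ)/def2-SVP in the gas phase. Then the basis set changes while the functional stays, and the step shows a barrier of 25.0 kcal/mol in electronic energy above the separated molecules at M06-2X/def2-TZVP//B3LYP-D3(BJ)/def2-SVP in the gas phase. With that basis set kept and the functional swapped once more, the step carries a barrier of 18.7 kcal/mol in electronic energy above the separated molecules at PBE0-D3(BJ)/def2-TZVP//B3LYP-D3(BJ)/def2-SVP in the gas phase.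

Now the reaction energies, in the same sequence. Starting again from the geometry's own level, the step has a reaction energy in electronic energy between the separate, relaxed molecules of the two sides at B3LYP-D3(BJ)/def2-SVP in the gas phase that comes to -65.0 kcal/mol. Next in line stands a reaction energy in electronic energy between the separate, relaxed molecules of the two sides at ωB97X-D/6-311+G(d,p)//B3LYP-D3(BJ)/def2-SVP in the gas phase that comes to -64.6 kcal/mol. Then comes a reaction energy in electronic energy between the separate, relaxed molecules of the two sides at M06-2X/6-311+G(d,p)//B3LYP-D3(BJ)/def2-SVP in the gas phase that comes to -62.9 kcal/mol. After that the step shows a reaction energy in electronic energy between the separate, relaxed molecules of the two sides at M06-2X/def2-TZVP//B3LYP-D3(BJ)/def2-SVP in the gas phase that comes to -57.9 kcal/mol. The last entry is a reaction energy in electronic energy between the separate, relaxed molecules of the two sides at PBE0-D3(BJ)/def2-TZVP//B3LYP-D3(BJ)/def2-SVP in the gas phase that comes to -64.5 kcal/mol.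

How far does each single point stand from the geometry's own level? Same sequence again for the barrier. Going from B3LYP-D3(BJ)/def2-SVP to ωB97X-D/6-311+G(d,p)//B3LYP-D3(BJ)/def2-SVP, in electronic energy in the gas phase, raises the barrier, counted from the separated molecules, by 5.7 kcal/mol. Next, going from B3LYP-D3(BJ)/def2-SVP to M06-2X/6-311+G(d,p)//B3LYP-D3(BJ)/def2-SVP, in electronic energy in the gas phase, raises the barrier, counted from the separated molecules, by 6.1 kcal/mol. Then, going from B3LYP-D3(BJ)/def2-SVP to M06-2X/def2-TZVP//B3LYP-D3(BJ)/def2-SVP, in electronic energy in the gas phase, raises the barrier, counted from the separated molecules, by 10.5 kcal/mol. And for the last entry, going from B3LYP-D3(BJ)/def2-SVP to PBE0-D3(BJ)/def2-TZVP//B3LYP-D3(BJ)/def2-SVP, in electronic energy in the gas phase, raises the barrier, counted from the separated molecules, by 4.2 kcal/mol.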